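`CC[C:4](C)=[N+:8]=[N-:7].Cl[C:3]#[CH:6]`

Two new bonds have to be made, C4-C6 forms and N7-C3 forms, and nothing that is drawn as a bond has to break outright. The diazo compound `CC[C:4](C)=[N+:8]=[N-:7]` carries an ethyl and a methyl group on C4, which is joined to N8, and N8 in turn to the terminal N7. The alkyne `Cl[C:3]#[CH:6]` bears chlorine on C3 and a hydrogen on C6. In the product `CC[C@@:4]1(C)[N:8]=[N:7][C:3](Cl)=[CH:6]1` the carbon end of the diazo unit is bonded to the hydrogen-bearing alkyne carbon and the terminal nitrogen to the chlorine-bearing one. C4-N8 drops to a single bond. The triple bond of the alkyne is drawn as a double bond in the product, and C4 becomes a stereocentre with four different neighbours. At the saddle point the reacting atoms form a ring of five atoms. The saddle point and the minima on both sides were optimised at B3LYP-D3(BJ)/def2-SVP in the gas phase; each other level enters as a single point on those geometries. How high does the saddle point lie above the two separated molecules, and how far does that number depend on the level that is named with it? As a convention, what follows is electronic energy at B3LYP-D3(BJ)/def2-SVP in the gas phase wherever nothing else is named, with each barrier counted from the separated molecules. The geometry's own level yields an 8.3 kcal/mol barrier in electronic energy above the separated molecules at B3LYP-D3(BJ)/def2-SVP in the gas phase. With the other basis set on hand for this functional, the calculation finds a 6.6 kcal/mol barrier in electronic energy above the separated molecules at B3LYP-D3(BJ)/6-31G(d)//B3LYP-D3(BJ)/def2-SVP in the gas phase. The next level returns a 7.7 kcal/mol barrier in electronic energy above the separated molecules at PBE0-D3(BJ)/def2-SVP//B3LYP-D3(BJ)/def2-SVP in the gas phase. Then come the two levels with the triple-zeta basis set, of which one has a 10.9 kcal/mol barrier in electronic energy above the separated molecules at ωB97M-V/def2-TZVP//B3LYP-D3(BJ)/def2-SVP in the gas phase. The other one shows a 13.1 kcal/mol barrier in electronic energy above the separated molecules at ωB97X-D/def2-TZVP//B3LYP-D3(BJ)/def2-SVP in the gas phase.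

What is released once the ring is closed? The geometry's own level has a -61.8 kcal/mol reaction energy in electronic energy between the separate, relaxed molecules of the two sides at B3LYP-D3(BJ)/def2-SVP in the gas phase. The single points supply a -67.1 kcal/mol reaction energy in electronic energy between the separate, relaxed molecules of the two sides at B3LYP-D3(BJ)/6-31G(d)//B3LYP-D3(BJ)/def2-SVP in the gas phase and a -70.1 kcal/mol reaction energy in electronic energy between the separate, relaxed molecules of the two sides at PBE0-D3(BJ)/def2-SVP//B3LYP-D3(BJ)/def2-SVP in the gas phase. For the remaining pair the values are a -66.0 kcal/mol reaction energy in electronic energy between the separate, relaxed molecules of the two sides at ωB97M-V/def2-TZVP//B3LYP-D3(BJ)/def2-SVP in the gas phase and a -63.6 kcal/mol reaction energy in electronic energy between the separate, relaxed molecules of the two sides at ωB97X-D/def2-TZVP//B3LYP-D3(BJ)/def2-SVP in the gas phase.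

The shifts against the geometry's own level come in the same order. In electronic energy in the gas phase, the change from B3LYP-D3(BJ)/def2-SVP to B3LYP-D3(BJ)/6-31G(d)//B3LYP-D3(BJ)/def2-SVP lowers the barrier, counted from the separated molecules, by 1.7 kcal/mol. In electronic energy in the gas phase, the change from B3LYP-D3(BJ)/def2-SVP to PBE0-D3(BJ)/def2-SVP//B3LYP-D3(BJ)/def2-SVP moves the barrier, counted from the separated molecules, by 0.6 kcal/mol, which counts as about the same. In electronic energy in the gas phase, the change from B3LYP-D3(BJ)/def2-SVP to ωB97M-V/def2-TZVP//B3LYP-D3(BJ)/def2-SVP raises the barrier, counted from the separated molecules, by 2.6 kcal/mol. In electronic energy in the gas phase, the change from B3LYP-D3(BJ)/def2-SVP to ωB97X-D/def2-TZVP//B3LYP-D3(BJ)/def2-SVP raises the barrier, counted from the separated molecules, by 4.8 kcal/mol.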